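On seeing `OC([C@H](C)CNC([C@](OCC(F)(F)F)([O-:1])[NH2+:7]CCC)=O)=O.[c:9]1(=[O:6])cccc[nH:8]1>>C(=O)(NC[C@@H](C)C(=O)O)[C@@](OCC(F)(F)F)([NH:7]CCC)[OH:1].c1[c:9]([n:8]ccc1)[OH:6]`, the forecaster reasoned that the pyridone would shuttle two protons in one cyclic arrangement.

As drawn, the step is a proton relay via 2-pyridone which converts a zwitterionic tetrahedral adduct into the neutral form.

What can be read off the structures? In the substrate O1 carries the negative charge and N7 the positive one, with H7 bonded to N7. In the pyridone H8 is bonded to N8, and O6 is double-bonded to C9. Two bonds form, O1-H8 and H7-O6, and two break, N7-H7 and N8-H8.

What should drive the step? The forecaster expected a large driving force because neutralising a bare alkoxide beside an ammonium centre should release much energy.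

Which proton should matter most? The forecaster expected the two transfers to be concerted but clearly asynchronous. H8 should move first because the alkoxide would pull hardest, and H7 should follow as charge grows on O6.

What should the highest point look like? It should lie close to the H8 transfer, with that proton shared between N8 and O1. The forecaster reasoned that H8 would stand slightly past the centre towards oxygen. It argued that an oxygen-hydrogen distance would naturally be the shorter one for a shared proton.

How high should the barrier be? The forecaster reasoned that a tightly bound reactant and a strongly downhill step would keep the electronic barrier down, and that lost zero-point energy would reduce it further.

What does the calculation say? Barriers start from the path's first minimum, as gas-phase free energy (low modes treated after Grimme, 298 K, 1 atm); in that minimum the molecules form one complex. Both energies and geometries were obtained with a neural network potential, OrbMol v2. This step carries a reaction energy of -2.1 kcal/mol, between the minima at either end, where the products lie together as one complex. At this level, and between these minima, the step is less downhill than the forecaster expected. For the height of the saddle point, the calculation finds a barrier of 1.7 kcal/mol; the blind forecast of 3.0 kcal/mol for the barrier came out 1.3 kcal/mol too high. The start is one located arrangement of the partners, in one conformer, which need not be the lowest.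

How do the bonds to H7 stand? GFN2-xTB provided the Wiberg bond orders. The optimised reactant has an N7-H7 length of 1.06 Å at the reactant end. The saddle point then shows an N7-H7 distance of 1.35 Å at the saddle point and a bond order of 0.36 for N7-H7. The new bond to H7 appears there with H7-O6 measuring 1.16 Å at the transition state and a bond order of 0.49 for H7-O6. Beside these stands a bond order of 1.33 for O6-C9. The product structure has H7-O6 measuring 0.99 Å at the end of the path.

What of H8 and O1? The product structure has O1-H8 measuring 1.00 Å at the end of the path. The saddle point shows a bond order of 0.22 for O1-H8 at the transition state. The same structure has O1-H8 of length 1.43 Å in the transition state; the forecast of 1.20 Å for O1-H8 ended up 0.23 Å too short.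

And N8-H8? The reactant has N8-H8 of length 1.04 Å at the path's reactant end. The saddle point shows a bond order of 0.67 for N8-H8 at the saddle. Its geometry gives N8-H8 at 1.11 Å at the transition state; the guess of 1.28 Å for N8-H8 ended up 0.17 Å too long. The guess that H8 would move first did not hold: at the saddle point H7 is further along, while H8 is still mainly on N8. The potential approximates ωB97M-V in def2-TZVPD. To match DFT on like steps, the energy of the saddle point was lowered by three tenths of a kcal/mol.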